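`[H]/[O+:4]=[C-:3]/[C:1]1(C)NC=[N:8]1`

A: Start with the bonds. C3-N8 forms and C1-N8 breaks. In the reactant `[H]/[O+:4]=[C-:3]/[C:1]1(C)NC=[N:8]1`, C1 is a ring carbon that carries a methyl group, the two ring nitrogens, and the exocyclic carbon C3. C3 is drawn with a negative formal charge and O4, which bears a hydrogen, with a positive one.

B: So N8 leaves C1 and ends on its neighbour C3. What happens to the ring?

A: The ring of the reactant has four atoms. C3 enters between C1 and N8, so the product `C[c:1]1[nH]c[n:8][c:3]1[OH:4]` has a ring of five atoms, with the hydroxyl group on C3 and the methyl group still on C1.

B: And the other two bonds, as drawn?

A: C3-O4 drops to a single bond. C3-C1 gains double-bond character inside the new ring.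

B: Which atoms take part at the saddle point?

A: C1, C3 and N8. There the reacting atoms form a ring of three atoms, N8 being passed from one carbon to the next.

B: Then the questions. How high is the barrier for that shift, what does the step give back, and how much does each number move when the level is changed?

A: The convention comes before any number: unless something else is named, an energy here is an electronic energy at B3LYP-D3(BJ)/def2-SVP in the gas phase, and a barrier is counted from the minimum at the reactant end of the path. For the climb the calculation gives a barrier of 19.3 kcal/mol in electronic energy above the minimum at the reactant end of the path at B3LYP-D3(BJ)/def2-SVP in the gas phase. For the whole step it gives a reaction energy of -100.8 kcal/mol in electronic energy between the minima at the two ends of the path at B3LYP-D3(BJ)/def2-SVP in the gas phase.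

B: Take the same functional with the dispersion term removed.

A: On that point, at B3LYP-D3(BJ)/def2-SVP, in electronic energy, the D3(BJ) dispersion term moves the barrier, counted from the minimum at the reactant end of the path, by 0.0 kcal/mol, which counts as about the same. The reaction energy then comes out as a reaction energy of -101.1 kcal/mol in electronic energy between the minima at the two ends of the path at B3LYP/def2-SVP//B3LYP-D3(BJ)/def2-SVP in the gas phase.

B: Now the next functional, with the other basis set.

A: There, going from B3LYP-D3(BJ)/def2-SVP to M06-2X/def2-TZVP//B3LYP-D3(BJ)/def2-SVP, in electronic energy in the gas phase, raises the barrier, counted from the minimum at the reactant end of the path, by 2.6 kcal/mol. For the step as a whole the calculation gives a reaction energy of -97.2 kcal/mol in electronic energy between the minima at the two ends of the path at M06-2X/def2-TZVP//B3LYP-D3(BJ)/def2-SVP in the gas phase.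

B: And the remaining functional?

A: In that case, going from B3LYP-D3(BJ)/def2-SVP to ωB97M-V/def2-TZVP//B3LYP-D3(BJ)/def2-SVP, in electronic energy in the gas phase, raises the barrier, counted from the minimum at the reactant end of the path, by 2.7 kcal/mol. The calculation gives a reaction energy of -93.4 kcal/mol in electronic energy between the minima at the two ends of the path at ωB97M-V/def2-TZVP//B3LYP-D3(BJ)/def2-SVP in the gas phase.

B: Set the four barriers side by side for me.

A: Gladly: with the saddle point and the minima on both sides kept as optimised at B3LYP-D3(BJ)/def2-SVP, the barrier in electronic energy above the minimum at the reactant end of the path in the gas phase comes to 19.3 kcal/mol at B3LYP/def2-SVP, 21.9 kcal/mol at M06-2X/def2-TZVP, 22.0 kcal/mol at ωB97M-V/def2-TZVP and 19.3 kcal/mol at B3LYP-D3(BJ)/def2-SVP.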